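In `C[CH:6]=[N+:5]=[N-:1].C1COC([C:7]#[N:3])O1>>C[C@@H:6]1[N:5]=[N:1][N:3]=[C:7]1C1OCCO1`, a methyl group and one hydrogen sit on the carbon C6 of the diazo unit, and a dioxolane ring sits on the nitrile carbon C7. As drawn, from left to right, this step is a 1,3-dipolar cycloaddition of a diazo compound to a nitrile. The diazo compound `C[CH:6]=[N+:5]=[N-:1]` holds, beyond its methyl group, a chain of three heavy atoms, C6, N5 and N1: C6 carries a double bond to N5, N5 bears a formal positive charge and a double bond to the terminal N1, and N1 bears a formal negative charge. The nitrile `[N:3]#[C:7]C1OCCO1` has a triple bond between C7 and N3, and N3 stands at the end of the molecule with no other neighbour. The carbon attached to C7 belongs to the five-membered dioxolane ring, stands between the two ring oxygens and carries one hydrogen. Two bonds form: C6-C7 joins the two carbons, and N1-N3 joins the terminal nitrogens of the two molecules. C6-N5 drops to a single bond, and C7-N3 drops to a double bond. N5-N1 is drawn as a double bond on both sides of the arrow. At the saddle point the reacting atoms C6, N5, N1, N3 and C7 form a ring of five atoms. The product `C[C@@H:6]1[N:5]=[N:1][N:3]=[C:7]1C1OCCO1` holds a new five-membered ring of two carbons and three consecutive nitrogens, joined through C7 to the unchanged dioxolane ring. C6 is now a saturated stereocentre bearing the methyl group, hydrogen, N5 and C7, drawn as one configuration, and the formal charges on N5 and N1 are gone. On geometries from B3LYP-D3(BJ)/def2-SVP throughout: electronic energies in the gas phase, with barriers from the separated molecules. From B3LYP-D3(BJ)/def2-SVP to B3LYP-D3(BJ)/def2-TZVP this step's barrier goes from 10.7 kcal/mol to 13.6 kcal/mol: by +2.9 kcal/mol. Among the 47 steps of its class computed alike the median move is +3.2 kcal/mol; between +2.3 kcal/mol and +7.0 kcal/mol lie eight of ten: this step lies inside that span. The barrier at B3LYP-D3(BJ)/def2-SVP with the class's median added came within 3.8 kcal/mol of the barrier at B3LYP-D3(BJ)/def2-TZVP in eight of ten or more of these steps: allow for as much on a next step of the class. This step's own sum, 13.9 kcal/mol, misses its barrier at B3LYP-D3(BJ)/def2-TZVP by 0.3 kcal/mol: within the allowance; without the median added the miss is 2.9 kcal/mol; this step is one of the 47 steps counted.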